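`O=[N+]([O-])c1cccc(/[CH:9]=[CH:3]/[O:7][CH2:4][C:8]#[CH:2])c1>>O=[N+]([O-])c1cccc([C@H:9]([CH:2]=[C:8]=[CH2:4])[CH:3]=[O:7])c1`

`CCOC(=O)/[CH:9]=[CH:3]/[O:7][CH2:4][C:8]#[CH:2]>>CCOC(=O)[C@H:9]([CH:2]=[C:8]=[CH2:4])[CH:3]=[O:7]`

As drawn, from left to right, either reaction is a propargyl Claisen-type [3,3]-sigmatropic rearrangement to an allene.

A single group separates the two structures: the substituent on C9 is a 3-nitrophenyl ring in the 3-nitrophenyl member and an ethyl ester group in the ethoxycarbonyl member. The atoms that take part in the rearrangement are common to both. Each reactant is an ether. Its oxygen O7 is bonded on one side to C3, which carries a double bond to C9, and on the other side to the methylene carbon C4. C4 is bonded to C8, and C8 carries a triple bond to the terminal carbon C2. In both reactions C9-C2 forms and O7-C4 breaks, and the six atoms C9, C3, O7, C4, C8 and C2 make up the ring of the transition state. As drawn, C3-O7 is single in the reactant and double in the product, C9-C3 is double and then single, C4-C8 is single and then double, and C8-C2 is triple and then double. The varied group therefore sits directly on an atom that gains a bond, C9 being one end of the new bond. In the 3-nitrophenyl member a ring carbon is attached to C9, and in the ethoxycarbonyl member the carbonyl carbon of the ester is. Each product is an aldehyde and an allene: C9 bears the varied group, a hydrogen, the aldehyde carbon C3 and the allene carbon C2, and the allene ends in the methylene carbon C4.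

The kind of energy and the level stay the same throughout: electronic energy, at B3LYP-D3(BJ)/def2-SVP; for either member a barrier is the height above the reactant at its lowest located minimum; gaps of 1.0 kcal/mol or less are left uncalled; the geometries come from the gas phase for both media. The barriers in the gas phase are 27.3 kcal/mol for the 3-nitrophenyl member and 30.2 kcal/mol for the ethoxycarbonyl member: the 3-nitrophenyl member has the lower one, by 2.9 kcal/mol. For the 3-nitrophenyl member the barrier in a conductor-like polarizable continuum model of toluene is 27.7 kcal/mol, for the ethoxycarbonyl member it is 30.4 kcal/mol: the 3-nitrophenyl member has the lower one, by 2.7 kcal/mol. Between the gas phase and the conductor-like model of toluene the two barriers move by +0.4 kcal/mol (the 3-nitrophenyl member) and +0.2 kcal/mol (the ethoxycarbonyl member): the gap (the ethoxycarbonyl member's barrier less the 3-nitrophenyl member's) goes from +2.9 kcal/mol to +2.7 kcal/mol and so moves by 0.2 kcal/mol. Over 79 counted pairs, made of 54 reactions of this class, 0.3 kcal/mol is the median size of a barrier's move and 0.2 kcal/mol that of a gap's; eight of ten gaps move by 0.3 kcal/mol or less; counted over the 64 pairs whose gap is called in the gas phase: the same order in the conductor-like model of toluene in 64, the other order in none, too close to call in none; the count holds this pair too. Should a further pair of this class come up, the gap in the gas phase stands for the gap in the conductor-like model of toluene, give or take 0.3 kcal/mol in eight cases of ten; a single barrier moves further, though by less than twice as much: 0.3 kcal/mol in the median against 0.2 kcal/mol; the 0.3 kcal/mol comes from the spread of the gaps' moves and holds nothing of the error of the continuum model. This pair's gap moves by 0.2 kcal/mol, within the 0.3 kcal/mol that eight of ten keep; the 3-nitrophenyl member has the lower barrier in the gas phase and in the conductor-like model of toluene alike: the order holds.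

How often such an estimate holds was counted on some computed cases of the class; for further cases it may hold less often.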